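A: A five-membered triazole ring carries two benzene rings, and here is the whole molecule: `C(CCC)CCc1n[n:7]([c:1](-[c:8]2[cH:2]cc(c[c:5]2[Cl:6])Cl)[n:4]1)-[c:3]1c(Cl)cc(cc1)Cl`.

B: How are the rings joined?

A: Each benzene ring hangs on the triazole by a single bond: one through C8-C1, the other through C3-N7. C1 and N7 are bonded neighbours in the triazole, which puts the two benzene rings side by side.

B: What else sits on them?

A: Each benzene ring carries a chlorine on the carbon opposite its attachment point and another on a carbon beside that point. A hexyl chain sits on the triazole carbon between N4 and the unlabelled nitrogen.

B: And what moves?

A: Our subject is C8-C1. The motion is the passage of two linked aromatic rings through one plane.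

B: Where do the shapes and energies come from?

A: The neural network potential OrbMol v2 yielded the structures and energies.

B: Which atoms flank the turning bond?

A: Around C8-C1, C2 bears a hydrogen, C5 bears a chlorine, N4 is bare and N7 bears an aryl ring.

B: The drawing leaves several things open. Which edge of the benzene ring meets which triazole neighbour?

A: Going through the plane brings C5 past N4 and C2 past N7.

B: How far do the rings turn?

A: The twist of one ring against the other is about 65° in the form it leaves, 4° at the saddle and about 55° in the form it reaches. The dihedral angle C5-C8-C1-N7 measures -176° in the transition structure.

B: Do the turning bond and the angle at C8 respond along the way?

A: C8-C1 passes from 1.47 Å in the form it leaves to 1.48 Å at the transition state and to 1.47 Å in the form it reaches. The angle C2-C8-C1 moves from 119° in the form it leaves to 121° at the transition state and to 119° in the form it reaches.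

B: What happens at the two edges during the passage?

A: Where C5 passes N4, Cl6···N4 closes to 2.89 Å in the transition state. On the edge where C2 faces N7, the closest contact at the transition state is H2···C3 at 2.27 Å.

B: What did the calculation learn from?

A: The potential was trained to match ωB97M-V in def2-TZVPD.

B: And how tall is the barrier?

A: The measure is gas-phase electronic energy, from the starting minimum. The passage takes a climb of 7.2 kcal/mol to the saddle point. One starting conformer lies behind the barrier.

B: Does either end of the motion come out ahead?

A: End minus start is 0.0 kcal/mol, too little to call one the lower.

B: Does this path cover the other way through the plane?

A: The passage with C5 facing N7 was not computed.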